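Bonds to make and break, reading `O=C(C(F)(F)F)[C:9]1=[CH:5]CCC[C@@H:4]1[N:7]=[N+:6]=[N-:2]>>O=C(C(F)(F)F)[C:9]1=[CH:4]CCC[C@H:5]1[N:2]=[N+:6]=[N-:7]`: N2-C5 forms and N7-C4 breaks. As drawn, from left to right, this step is a [3,3]-sigmatropic shift of an allylic azide (Winstein rearrangement). The two sides of this step are mirror images of one molecule, which a drawing without stereo marks does not show: the step is degenerate. The reactant is a six-membered carbocycle with one ring double bond, between C9 and C5. C9 bears a ketone carbonyl whose other substituent is a trifluoromethyl group. C5 bears one hydrogen, and three methylene groups link it to C4. C4 is the ring neighbour of C9 on the other side, bears one hydrogen and is a stereocentre. The azide chain hangs from C4 through N7, with N6 as its central nitrogen and N2 as its terminal nitrogen, and the negative formal charge stands on N2. The six atoms N2, N6, N7, C4, C9 and C5 are bonded in that sequence, and the new bond joins the two ends of it. The carbonyl substituent stands on the middle carbon of the C4, C9, C5 unit. The two end carbons of that unit bear no substituent outside the ring apart from the azide chain. In the product, the azide chain hangs from C5 through N2, C5 is the stereocentre, and N7 is the terminal nitrogen with the negative formal charge. C4-C9 rises to a double bond and C9-C5 drops to a single bond. Every structure stays as optimised in the gas phase; a solvent model changes the energy alone; every barrier is taken from the reactant at its lowest located minimum; barriers are told in electronic energy, at B3LYP-D3(BJ)/def2-SVP. This step has a barrier of 25.8 kcal/mol in the gas phase and one of 24.5 kcal/mol in a conductor-like polarizable continuum model of acetonitrile: the change of medium shifts the barrier by -1.3 kcal/mol. Looking at all 140 counted steps of this class, this change of medium moves the barrier by -1.7 kcal/mol in the median; -2.6 kcal/mol to -0.7 kcal/mol covers eight of ten steps; this step, itself not counted, lies within that span; this step carries the note above, and most steps with such a note were left out of such counts. When a further step of the class is taken up, take 1.7 kcal/mol off the value in the gas phase, and the result estimates that step's barrier in the conductor-like model of acetonitrile, the margin being 1.0 kcal/mol, the farthest that the span runs from its median; the margin speaks of the shift alone and leaves open whether the continuum model is right; the margin of this class is larger than half of its median shift (1.0 kcal/mol against 1.7 kcal/mol): in eight of ten counted steps the barrier shifts the same way, by -2.6 kcal/mol at one end and -0.7 kcal/mol at the other. This step's barrier by the rule is 25.8 kcal/mol less 1.7 kcal/mol, which is 24.1 kcal/mol; the calculation in the conductor-like model of acetonitrile gives 24.5 kcal/mol, a distance of 0.4 kcal/mol, inside the margin; had nothing been taken off, 1.3 kcal/mol would lie between the two.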